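Two methyl groups and a chlorinated benzene ring sit on or next to the reacting atoms of this reaction: `C/[N:8]=[C:1](\C)[O:4][c:6]1ccccc1Cl>>C[N:8]([C:1](C)=[O:4])[c:6]1ccccc1Cl`. The step drawn here, read from left to right, is a Chapman rearrangement.

On the left-hand side, N8 carries a methyl group and is double-bonded to C1. C1 carries the second methyl group and a single bond to O4, so this carbon holds a methyl group, an oxygen and a nitrogen. O4 links C1 to C6, a carbon of the benzene ring. The ring carbon right next to C6 carries the chlorine atom, and the other four ring carbons each carry a hydrogen. The molecule is an aryl imidate, it is neutral as drawn, and the benzene ring of six carbons is its one ring.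

Three atoms form the chain between the two ends of the change: O4, C1 and N8. C6 sits on O4 at one end of that chain and has to reach N8 at the other end. C6-O4 breaks and C6-N8 forms, so the aryl group changes from oxygen to nitrogen. Along the chain, C1-N8 drops to a single bond and O4-C1 rises to a double bond. The two methyl groups stay on their atoms, and the chlorine stays on its ring carbon.

The product is an amide. O4 is now the carbonyl oxygen on C1, and N8 now bears three carbons: its methyl carbon, C1 and the ring carbon C6.

The geometries come from B3LYP-D3(BJ)/def2-SVP; the barriers, electronic energies in the gas phase, count from the reactant at its lowest located minimum. From M06-2X/def2-TZVP to ωB97M-V/def2-TZVP this step's barrier goes from 42.3 kcal/mol to 39.6 kcal/mol: by -2.7 kcal/mol. For that change the class's median is -3.1 kcal/mol over 117 steps computed alike; eight of ten lie between -3.9 kcal/mol and -2.7 kcal/mol; this step lies at the upper edge of that span. In eight of ten or more of these steps the class's median, added to the barrier at M06-2X/def2-TZVP, gave the barrier at ωB97M-V/def2-TZVP to within 0.8 kcal/mol: on a next step of the class computed alike allow for that much. For this step too the sum came within the allowance: 39.2 kcal/mol, 0.4 kcal/mol from its barrier at ωB97M-V/def2-TZVP; taken as it is, the barrier at M06-2X/def2-TZVP misses that at ωB97M-V/def2-TZVP by 2.7 kcal/mol; this step is one of the 117 steps counted.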